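Looking at `NC(O)[C:4]1([NH2:6])[O:7][CH:8]1N` and at `NC(O)[C:4](=[O:7])[CH:8](N)[NH2:6]`, the forecaster thought at once of an amino group that would walk from one ring carbon to its neighbour while the three-membered ring opens. Let us put the bookkeeping on the board. The ring holds C4, O7 and C8. N6 sits on C4 as an amino group, and C8 carries an amino group of its own. On the way to the product C8-N6 forms, C8-O7 breaks and C4-N6 breaks. O7 stays on C4, and C4-O7 rises to a double bond. The four reacting atoms C4, N6, C8 and O7 make up a ring of four at the transition state.

How did the forecast go on from there? The forecaster pictured N6 bridging C4 and C8 while the ring oxygen departs. It reasoned that the amino group on C8 would steady the positive charge that should build on C8 as the carbon-oxygen bond stretches. The forecaster argued that the opening of the small ring should help. It thought that the absence of any surrounding medium or proton relay would make charge separation costly, and that an amino group should be a reluctant migrator. The forecaster expected the barrier to reflect both sides of that balance. For the geometry, the migrating nitrogen was expected to stand about midway between the two carbons, with the new bond to C8 expected to be still long. The ring carbon-oxygen bond should, in the forecaster's view, be stretched but still within reach of C8. The forecaster held that breaking and forming would progress side by side, and that the transition state should therefore be central.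

Now we turn to the saddle point itself. We start from a C8-O7 distance of 1.45 Å at the reactant end of the path and a C4-N6 distance of 1.43 Å. At the top the calculation gives lengths of 2.12 Å for C8-N6 and 2.37 Å for C8-O7 and 1.53 Å for C4-N6 at the transition state. So N6 stands nearer to C4 than to C8, not about midway as the forecaster had guessed. To ask how much bonding is left we need a convention: by bond order is meant the Wiberg bond order in the IAO basis, by charge the IAO charge, at B3LYP-D3(BJ)/def2-SVP. The calculation gives a C8-O7 bond order of 0.12 at the transition state and a C8-N6 bond order of 0.28. On the two breaking bonds, the bond order of C8-O7 at the transition state, 0.12, is smaller than that of C4-N6, 0.81. In terms of progress, C8-O7 stands at 92% of its change in bond order at the transition state, while C8-N6 stands at 27% of its change in bond order. The breaking of C8-O7 thus runs ahead of the forming of C8-N6, against the guess that breaking and forming would progress side by side. Over the whole set, the three forming and breaking bonds have made 47% of their change in bond order on average. Where does the charge go? For the oxygen the calculation gives O7 with a charge of -0.43 e at the reactant end of the path and then O7 with a charge of -0.73 e at the transition state. For the carbon it leaves we find C8 with a charge of 0.15 e at the reactant end of the path and C8 with a charge of 0.10 e at the transition state.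

Next the energies, and again a convention comes before them: unless something else is named, an energy here is an electronic energy at M06-2X/def2-TZVP on geometries from B3LYP-D3(BJ)/def2-SVP in the gas phase, and a barrier is counted from the minimum at the reactant end of the path. For the climb the calculation gives a barrier of 23.4 kcal/mol in electronic energy above the minimum at the reactant end of the path at M06-2X/def2-TZVP//B3LYP-D3(BJ)/def2-SVP in the gas phase. The step ends with a reaction energy of -16.1 kcal/mol in electronic energy between the minima at the two ends of the path at M06-2X/def2-TZVP//B3LYP-D3(BJ)/def2-SVP in the gas phase.

We can now go through the guesses one at a time. On the height of the climb, the blind forecast of 38.0 kcal/mol for the barrier in electronic energy above the minimum at the reactant end of the path at M06-2X/def2-TZVP//B3LYP-D3(BJ)/def2-SVP in the gas phase came out 14.6 kcal/mol too high. On the new bond to nitrogen, the blind forecast of 2.05 Å for C8-N6 at the transition state came out 0.07 Å too short, which counts as a hit. On the ring bond that opens, the forecast of 1.95 Å for C8-O7 came out 0.42 Å too short. On the place of the saddle point along the path, the blind forecast that the transition state would be central holds: the transition state is central.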